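The first thought on seeing `CC(=O)[N:4]=[S@:5](c1ccc([N+](=O)[O-])cc1)[CH2:1][CH:7]=[CH2:3]>>CC(=O)[N:4]([CH2:3][CH:7]=[CH2:1])[S:5]c1ccc([N+](=O)[O-])cc1` goes to the allyl group. That group is bound through C1 to S5 on the left and through C3 to N4 on the right. C1-S5 breaks and C3-N4 forms. The double bonds C3-C7 and N4-S5 drop to single bonds, and C7-C1 rises to a double bond. As drawn, from left to right, this step is a [2,3] rearrangement of an allyl sulfilimine to an N-allyl sulfenamide.

The forecaster reasoned that the para-nitrophenyl group on S5 would help sulfur accept the electron pair of the breaking bond. That group should also lower the barrier, make the step more exothermic and push the transition state toward the start of the path. The forecaster thought that the acetyl group on N4 would make nitrogen a weaker attacker of C3, and that this would raise the barrier somewhat. It reasoned that the same group would weaken the double-bond character between sulfur and nitrogen, and that the electron shift would then be easier. The forecaster reasoned from these effects to a figure for the barrier. The forecaster assumed that the carbon-sulfur bond was long and weak, and that the new carbon-nitrogen bond would be short and strong. At the saddle point C1-S5 should be clearly stretched, and C3-N4 should still be long. The forecaster concluded that the transition state would be early.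

Now to the calculation. The level is B3LYP-D3(BJ)/def2-TZVP//B3LYP-D3(BJ)/def2-SVP in the gas phase and the energies are given in electronic energy, unless something else is named; a barrier is counted from the minimum at the reactant end of the path. The climb from the allyl sulfilimine comes out as a barrier in electronic energy above the minimum at the reactant end of the path at B3LYP-D3(BJ)/def2-TZVP//B3LYP-D3(BJ)/def2-SVP in the gas phase that comes to 13.8 kcal/mol. The blind forecast of 21.0 kcal/mol for the barrier in electronic energy above the minimum at the reactant end of the path at B3LYP-D3(BJ)/def2-TZVP//B3LYP-D3(BJ)/def2-SVP in the gas phase came out 7.2 kcal/mol too high. The far end of the path brings a reaction energy of -21.4 kcal/mol in electronic energy between the minima at the two ends of the path at B3LYP-D3(BJ)/def2-TZVP//B3LYP-D3(BJ)/def2-SVP in the gas phase.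

Next come the two bonds in play. On the sulfur side the optimised structures have C1-S5 measuring 1.86 Å at the reactant end of the path and C1-S5 measuring 2.29 Å at the transition state. The forecast of 2.40 Å for C1-S5 came out 0.11 Å too long, which counts as a hit. On the nitrogen side the saddle structure has C3-N4 measuring 2.37 Å. The forecast of 2.20 Å for C3-N4 came out 0.17 Å too short. The new bond ends with C3-N4 measuring 1.47 Å at the product end of the path. The saddle point has a single imaginary frequency of 252i cm-1. C3-N4 makes up 45% of the stretching of the two forming and breaking bonds in the imaginary mode, and C1-S5 makes up 55% of the stretching of the two forming and breaking bonds in the imaginary mode.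

A word on terms comes next: the charges are IAO charges and the bond orders are of Wiberg's kind, in the IAO basis, at B3LYP-D3(BJ)/def2-SVP. The two bonds in play carry C3-N4 with a bond order of 0.23 at the transition state and C1-S5 with a bond order of 0.48. Inside the allyl chain the calculation has C7-C1 with a bond order of 1.35 and C3-C7 with a bond order of 1.60. Sulfur goes from S5 with a charge of 0.87 e at the reactant end of the path to S5 with a charge of 0.66 e at the transition state. Nitrogen goes from N4 with a charge of -0.70 e at the reactant end of the path to N4 with a charge of -0.60 e at the transition state.

How far along is the saddle point? C3-N4 stands at 23% of its change in bond order, and C1-S5 stands at 46% of its change in bond order. On average the two forming and breaking bonds stand at 34% of their change in bond order. Along the path the bonds change in one stage, with a synchronicity of 0.66 at the transition state. The blind forecast that the transition state would be early holds: the saddle point is early.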